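What happens to each atom when this amine borane meets this imine, and what barrier belongs to that step?

Begin with the groups on the reacting atoms, as drawn: `[BH3-:7][NH3+:6].C[N:8]=[CH2:4]>>[BH2:7][NH2:6].C[NH:8][CH3:4]`. The step drawn here, read from left to right, is a transfer of two hydrogens from an amine borane to an imine. The amine borane has a skeleton of two heavy atoms, B7 and N6, joined by a single bond. Each of them bears three hydrogens and nothing else, with a formal negative charge on B7 and a formal positive charge on N6. Two of those hydrogens are named here after the atoms they start on: H7 on B7 and H6 on N6.

The imine has a double bond between C4 and N8. C4 is a methylene end, with two hydrogens and nothing else beyond N8. N8 bears a methyl group, and that group stands unchanged on both sides of the arrow.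

Now follow the labels across the arrow. Two bonds break: N6-H6 and B7-H7. Two bonds form: H6-N8 and H7-C4. H6 passes from N6 to N8, and H7 passes from B7 to C4. Notice the pairing: the hydrogen from nitrogen goes to nitrogen, and the hydrogen from boron goes to carbon. C4-N8 drops to a single bond. B7-N6 is drawn as a single bond on both sides of the arrow.

On the right, the imine has become an amine: N8 has a new hydrogen, and C4 has a third hydrogen, which makes it a second methyl group on N8. The other product is neutral, with two hydrogens on B7 and two on N6, and the formal charges of the amine borane are gone.

Counted from the separated molecules: electronic energies, gas phase, geometries from B3LYP-D3(BJ)/def2-SVP throughout. This step's barrier reads 8.8 kcal/mol at B3LYP/def2-SVP and 4.1 kcal/mol at B3LYP-D3(BJ)/def2-SVP, a move by -4.7 kcal/mol. Over 52 steps of the class, computed alike, that change has a median of -7.4 kcal/mol; its middle eight tenths run from -8.0 kcal/mol to -6.5 kcal/mol: this step lies over the upper end of that span. A next step of this class computed alike: its barrier at B3LYP/def2-SVP plus the class's median, give or take 0.9 kcal/mol, is what to expect at B3LYP-D3(BJ)/def2-SVP: it held in eight of ten or more of these steps. On this step itself 8.8 kcal/mol with the median added gives 1.4 kcal/mol, 2.7 kcal/mol from the 4.1 kcal/mol at B3LYP-D3(BJ)/def2-SVP: outside that allowance; with nothing added the two barriers lie 4.7 kcal/mol apart; this step is itself among the 52 steps counted. With the geometries unchanged, a better level, ωB97M-V/def2-TZVP, gives this step a barrier of 12.2 kcal/mol.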